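Let us put the step on the board: `CC(=O)/[C:5](C)=[S+:8]/[O-:7].CC(=O)[C:4]#[CH:6]>>CC(=O)[C@@:5]1(C)[S:8][O:7][C:4](C(C)=O)=[CH:6]1`. Two bonds have to be made, C5-C6 and O7-C4. Look at what they join. C5 is the carbon of the sulfine, and it carries a methyl group and an acetyl group; C6 is the alkyne end that bears the hydrogen. O7 is the sulfine oxygen, and C4 is the alkyne carbon with the other acetyl group. So each new bond joins one end of the three-atom chain C5, S8, O7 to one end of the alkyne. In the drawn product, C5-S8 drops to a single bond and the triple bond C4-C6 has become a double bond. The ring that results has five atoms: C5, S8, O7, C4 and C6.

The step drawn here, read from left to right, is a 1,3-dipolar cycloaddition of a sulfine (a thiocarbonyl oxide) to an alkyne. This sulfine has two forms, and this step starts from the one with the larger group on carbon across from the oxygen; its barrier and reaction energy count from that form alone.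

What is open on this board? How high is the saddle point between these two molecules and the ring? If we keep that saddle point and its minima and change only the way the energy is evaluated, what do we write then? And where does the path end?

We fix our terms before we write any number: the setting, unless another is named: electronic energy, ωB97M-V/def2-TZVP//B3LYP-D3(BJ)/def2-SVP, the gas phase, with a barrier measured from the separated molecules. For this saddle point the calculation finds a barrier that comes to 21.0 kcal/mol in electronic energy above the separated molecules at ωB97M-V/def2-TZVP//B3LYP-D3(BJ)/def2-SVP in the gas phase.

Now we keep every structure in place and change only the method behind the energy. Side by side, the barrier in electronic energy above the separated molecules in the gas phase, always with the saddle point and the minima on both sides as optimised at B3LYP-D3(BJ)/def2-SVP, comes to 10.7 kcal/mol at B3LYP-D3(BJ)/def2-SVP, 17.3 kcal/mol at PBE0-D3(BJ)/def2-TZVP, 15.8 kcal/mol at ωB97X-D/def2-SVP and 21.0 kcal/mol at ωB97M-V/def2-TZVP. Let us take one column against the geometry's own level: from B3LYP-D3(BJ)/def2-SVP to PBE0-D3(BJ)/def2-TZVP//B3LYP-D3(BJ)/def2-SVP the barrier, counted from the separated molecules, rises by 6.6 kcal/mol; both barriers are in electronic energy in the gas phase. For the next column we do the same: from B3LYP-D3(BJ)/def2-SVP to ωB97X-D/def2-SVP//B3LYP-D3(BJ)/def2-SVP the barrier, counted from the separated molecules, rises by 5.1 kcal/mol; both barriers are in electronic energy in the gas phase.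

That leaves our last question, the end of the path.

The path ends with a reaction energy of -45.6 kcal/mol in electronic energy between the minima at the two ends of the path at ωB97M-V/def2-TZVP//B3LYP-D3(BJ)/def2-SVP in the gas phase. The geometry's own level gives a reaction energy of -53.3 kcal/mol in electronic energy between the minima at the two ends of the path at B3LYP-D3(BJ)/def2-SVP in the gas phase.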